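`C[C@H:5]1[CH:9]=[C:4](c2ccc(C#N)cc2)[CH2:8][S:2]1(=O)=O>>C/[CH:5]=[CH:9]/[C:4](c1ccc(C#N)cc1)=[CH2:8].O=[S:2]=O`
`CC(=O)OC[C:4]1=[CH:9][C@H:5](C)[S:2](=O)(=O)[CH2:8]1>>CC(=O)OC[C:4](/[CH:9]=[CH:5]/C)=[CH2:8].O=[S:2]=O`
Taken from left to right as drawn, the one reaction is a cheletropic loss of sulfur dioxide from a 3-sulfolene to a diene and so is the other.

The 4-cyanophenyl member and the acetoxymethyl member start from the same kind of ring: five-membered, four carbons and one sulfur, with two oxygens on the sulfur. That ring molecule is all that stands on the left-hand side of each reaction. In both, S2 is bonded to C5 and C8, C5 carries a methyl group, and C9 and C4 share the ring double bond. The right-hand side of each holds two separate molecules: sulfur dioxide, which contains S2, and an open-chain diene with the carbon chain C8, C4, C9, C5 and the methyl group on C5.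

In both members the C5-S2 bond and the C8-S2 bond break. C5-C9 rises to a double bond, C4-C8 rises to a double bond, and C9-C4 drops to a single bond.

The one group that differs stands on C4, on both sides of each reaction. C4 is itself an atom whose bonds change: a ring carbon on the left-hand side, an inner diene carbon on the right-hand side. In the 4-cyanophenyl member, C4 carries a benzene ring, and the cyano group stands further off, on the ring carbon opposite the point of attachment. In the acetoxymethyl member, C4 carries a methylene carbon, and the acetate oxygen on that methylene stands further off.

Only the medium changes; the reaction energies stay electronic and at B3LYP-D3(BJ)/def2-SVP; two reaction energies within 1.0 kcal/mol of each other are too close to call; otherwise the more negative one is named as the lower; right-hand side less left-hand side, taken between the separate, relaxed molecules of the two sides: that is either member's reaction energy; the structures of reactants and products were optimised once, in the gas phase, and both media use them.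

In the gas phase the reaction energy of the 4-cyanophenyl member is 9.3 kcal/mol and that of the acetoxymethyl member 8.8 kcal/mol, 0.5 kcal/mol from each other: no lower member is named.

The reaction energies in a conductor-like polarizable continuum model of toluene are 11.7 kcal/mol (the 4-cyanophenyl member) and 10.6 kcal/mol (the acetoxymethyl member): a difference of 1.1 kcal/mol, and the acetoxymethyl member lies lower.

The difference, the acetoxymethyl member's reaction energy less the 4-cyanophenyl member's, is what a formal exchange would cost or give: the acetoxymethyl member's reaction forwards together with the 4-cyanophenyl member's backwards.

The shifts from the gas phase to the conductor-like model of toluene are +2.4 kcal/mol (the 4-cyanophenyl member) and +1.8 kcal/mol (the acetoxymethyl member); the difference between the two changes by 0.6 kcal/mol, from -0.5 kcal/mol to -1.1 kcal/mol.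

For this class the count runs over 365 pairs, which draw on 285 reactions: the median shift of a reaction energy is 1.7 kcal/mol in size, the median change of a difference 0.2 kcal/mol; eight in ten differences change by 0.5 kcal/mol or less; a lower member is named in the gas phase in 269 pairs; in the conductor-like model of toluene that member stays lower in 262, gives way in none, and the call is too close in 7; this pair was itself counted.

If the pair is a new one of this class, carry the difference in the gas phase over unchanged; eight times out of ten the difference in the conductor-like model of toluene lies within 0.5 kcal/mol of that; the ranking is kept in 262 of 269 ranked pairs; one reaction energy alone shifts by 1.7 kcal/mol in the median, at least double the 0.2 kcal/mol of a difference; the 0.5 kcal/mol reflects how the differences scatter, not how accurate the continuum model is.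

This pair: a change of 0.6 kcal/mol in the difference, outside the 0.5 kcal/mol that covers eight pairs in ten; no ranking can be given in the gas phase; in the conductor-like model of toluene the acetoxymethyl member is the lower.

How often such an estimate holds was counted on some computed cases of the class; for further cases it may hold less often.

With the geometries unchanged, a better level, ωB97M-V/def2-TZVP, gives gas-phase reaction energies of +17.3 kcal/mol for the 4-cyanophenyl member and +17.7 kcal/mol for the acetoxymethyl member.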